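`C/[CH:8]=[S+:7]/[O-:1].FC(F)(F)[C:4]#[C:6]C(F)(F)F>>C[C@@H:8]1[S:7][O:1][C:6](C(F)(F)F)=[C:4]1C(F)(F)F`

`CC/[CH:8]=[S+:7]/[O-:1].FC(F)(F)[C:4]#[C:6]C(F)(F)F>>CC[C@@H:8]1[S:7][O:1][C:6](C(F)(F)F)=[C:4]1C(F)(F)F`

Taken from left to right as drawn, each of the two reactions is a 1,3-dipolar cycloaddition of a sulfine (a thiocarbonyl oxide) to an alkyne.

Both the methyl member and the ethyl member take the same partner on the left-hand side: an alkyne whose carbons C4 and C6 each bear a trifluoromethyl group. Beside it stands a sulfine with the chain C8, S7, O1: C8 is doubly bonded to S7, S7 carries a formal positive charge and O1 a formal negative charge. C8 also bears one hydrogen and the group that varies. On the right-hand side of each member stands one molecule, with a five-membered ring of C8, S7, O1, C6 and C4, and with the formal charges gone. Two bonds are new there, C8-C4 and O1-C6. C8-S7 drops to a single bond, and C4-C6, triple on the left-hand side, drops to a double bond; no pair of atoms bonded on the left-hand side is parted on the right-hand side. The one group changed is the group on C8: a methyl group in the methyl member, an ethyl group in the ethyl member. On both sides it stands on C8, an atom whose bonds change: in the sulfine at the double-bonded carbon, in the ring at the carbon between S7 and C4. The carbon of the group attached to C8 sits next to that atom, and in the ethyl member a terminal carbon stands one bond beyond it.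

A difference of 1.0 kcal/mol or less is too close to call; above that, the lower reaction energy is the more negative or less positive one; neither the kind of energy nor the medium changes: each number is an electronic reaction energy in the gas phase; for both members the reaction energy is taken between the separate, relaxed molecules of the two sides, right-hand side less left-hand side; structures are not part of the comparison: reactants and products are those optimised at B3LYP-D3(BJ)/def2-SVP for both levels.

At B3LYP-D3(BJ)/def2-SVP, -71.8 kcal/mol is computed as the reaction energy of the methyl member, -73.7 kcal/mol as that of the ethyl member; the two differ by 1.9 kcal/mol, with the ethyl member the lower.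

The reaction energies at ωB97M-V/def2-TZVP are -59.5 kcal/mol (the methyl member) and -60.7 kcal/mol (the ethyl member); the ethyl member's reaction energy is the lower of the two, by 1.2 kcal/mol.

The difference, the ethyl member's reaction energy less the methyl member's, is itself a reaction energy: that of a formal exchange, the ethyl member's reaction run forwards and the methyl member's run backwards.

The methyl member's reaction energy shifts by +12.3 kcal/mol between B3LYP-D3(BJ)/def2-SVP and ωB97M-V/def2-TZVP; the ethyl member's shifts by +13.0 kcal/mol; with its sign, the difference is -1.9 kcal/mol before and -1.2 kcal/mol after the change, 0.7 kcal/mol apart.

Within the class (617 counted pairs from 500 reactions), signs aside, the median is 11.7 kcal/mol for a reaction energy's shift and 0.6 kcal/mol for a difference's change, and 1.9 kcal/mol bounds the change in eight pairs out of ten; a lower member is named at B3LYP-D3(BJ)/def2-SVP in 470 pairs; at ωB97M-V/def2-TZVP that member stays lower in 400, gives way in none, and the call is too close in 70; the pairs counted for the class include this pair.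

Given a further pair from this class, carry the difference at B3LYP-D3(BJ)/def2-SVP over unchanged; eight times out of ten the difference at ωB97M-V/def2-TZVP lies within 1.9 kcal/mol of that; the ranking is kept in 400 of 470 ranked pairs; for a single reaction energy the median shift is 11.7 kcal/mol: at least twice a difference's 0.6 kcal/mol; what is measured is the change of level, not the error of either level.

Carried over unchanged, this pair's difference would be off by 0.7 kcal/mol, within the 1.9 kcal/mol allowed; and the ethyl member keeps the lower reaction energy from B3LYP-D3(BJ)/def2-SVP to ωB97M-V/def2-TZVP.

How often such an estimate holds was counted on some computed cases of the class; for further cases it may hold less often.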